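The bonds to be made and changed can be read from the drawing: in `C[C:5]#[N+:1][CH2-:9].c1ccc(S[CH:6]=[CH2:4])cc1>>C[C:5]1=[N:1][CH2:9][CH2:4][C@H:6]1Sc1ccccc1`, C5-C6 and C9-C4 form, and C6-C4 drops to a single bond.

As drawn, from left to right, this step is a 1,3-dipolar cycloaddition of a nitrile ylide to an alkene.

The nitrile ylide `[CH2-:9][N+:1]#[C:5]C` is a chain of three reacting atoms, C5, N1 and C9. A methyl group stands on C5, N1 carries a formal positive charge, and C9 is a methylene carbon with a formal negative charge. The alkene `[CH2:4]=[CH:6]Sc1ccccc1` is phenyl vinyl sulfide: C6 bears the sulfur atom of the phenylthio group, and C4 is the methylene end. The product `C[C:5]1=[N:1][CH2:9][CH2:4][C@H:6]1Sc1ccccc1` is one neutral molecule that contains a five-membered ring with a single nitrogen atom. In this ring, C5-C6 links the methyl-bearing carbon of the ylide to the sulfur-bearing carbon of the alkene, while C9-C4 links the two methylene carbons. The carbon-nitrogen triple bond of the ylide is drawn as a double bond in the product, and the formal charges on N1 and C9 are gone. C6 is a stereocentre in the product, and one configuration is drawn.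

The class is one in which two molecules become one; both reaction energies are taken between the separate, relaxed molecules of the two sides, the reactant side's energy being taken off the product side's; geometries, harmonic frequencies and energies are all computed at B3LYP-D3(BJ)/def2-SVP in the gas phase; 298.15 K, every species an ideal gas at 1 atm. The correction of this step is +20.4 kcal/mol: its reaction energy is -74.3 kcal/mol in electronic energy and -53.9 kcal/mol in free energy. Two molecules end as one, so free motion has turned into vibration: the entropy term alone comes to +15.8 kcal/mol; zero-point energy and thermal enthalpy make up the other +4.6 kcal/mol of the correction. For the 22,021 computed steps of whatever class in which two molecules become one, the largest with 28 non-hydrogen atoms, the corrections centre on a median of +18.1 kcal/mol, with four in five between +16.1 kcal/mol and +19.7 kcal/mol; a step of an unknown class can go by this: add 18.1 kcal/mol to its electronic reaction energy, give or take 2.0 kcal/mol. The margin is too narrow for some kinds of joining, though, whose correction is only about 15 kcal/mol. For the 262 steps counted in this class alone the correction has a median of +19.4 kcal/mol and spans +18.3 kcal/mol to +20.3 kcal/mol in four cases of five; the step told here stands over that range. The reaction energy in free energy of a further step of this class is estimated by its electronic reaction energy plus 19.4 kcal/mol, the margin being 1.1 kcal/mol (how far that range reaches from its median); the two margins come from how far the corrections scatter; the error of the level itself is in neither. The coarser rule, worked on this step, gives -56.2 kcal/mol where the calculation has -53.9 kcal/mol: 2.3 kcal/mol apart, outside the coarser rule's margin of 2.0 kcal/mol. By the class's rule the estimate is -74.3 kcal/mol plus 19.4 kcal/mol, or -54.9 kcal/mol: a gap of 1.0 kcal/mol to the computed -53.9 kcal/mol, inside that rule's margin of 1.1 kcal/mol; on this step the class's rule is the closer of the two; a step beyond the end of the class's range that lies nearer the median can still lie inside the class's margin, which is that range's longer side.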